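The question: what does the step `COC[C:8]#[N+:1][S-:2].C1C[C:3](=[O:7])CCO1>>COC[C:8]1=[N:1][S:2][O:7][C:3]12CCOCC2` do to its bonds, where does its transition state lie, and how high is its barrier?

C8-C3 and S2-O7 have to form, and no drawn bond breaks. C3-O7 drops to a single bond, and C8-N1, drawn triple on the left, is drawn double on the right. Partner A is `COC[C:8]#[N+:1][S-:2]`, which bears N1, S2 and C8, and partner B is `[O:7]=[C:3]1CCOCC1`, which bears C3 and O7. As drawn, from left to right, this step is a 1,3-dipolar cycloaddition of a nitrile sulfide to a carbonyl group. This way round is one of two ways in which these two partners could add; calculation alone does not settle which way such partners take in an experiment.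

Now the groups around the reacting atoms. In partner A, C8 carries a methylene group that bears a methoxy group, N1 has the formal positive charge, and S2 has the formal negative charge and is bonded to N1 alone. Partner B is a six-membered ring with one ring oxygen opposite the carbonyl group. C3 carries two ring methylene groups, and O7 is bonded to C3 alone. The product holds a new five-membered ring that shares one atom with the old ring. That ring runs through C8, N1, S2, O7 and C3, and C3 ends with four neighbours.

Which partner gives electrons to the other? For the two frontier orbital pairings, the gap from the HOMO of partner A to the LUMO of partner B at B3LYP-D3(BJ)/def2-SVP, 5.2 eV, is smaller than the gap from the HOMO of partner B to the LUMO of partner A at B3LYP-D3(BJ)/def2-SVP, 6.0 eV. Charges are IAO charges and bond orders are Wiberg bond orders in the IAO basis, at B3LYP-D3(BJ)/def2-SVP. On the sulfur atom, the calculation has S2 with a charge of -0.12 e at the reactant end of the path and S2 with a charge of 0.24 e at the transition state. The carbonyl oxygen of partner B shows O7 with a charge of -0.40 e at the reactant end of the path and O7 with a charge of -0.48 e at the transition state.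

How long are the forming bonds at the saddle point, and how far has each come? The optimised structure has lengths of 1.98 Å for C8-C3 and 2.47 Å for S2-O7. The new ring in the product has a C8-C3 distance of 1.54 Å at the product end of the path and an S2-O7 distance of 1.71 Å. C8-C3 has covered 45% of the way to its product bond order at the transition state, and S2-O7 has covered 31% of the way to its product bond order. The two old multiple bonds show a bond order of 2.03 for C8-N1 and a bond order of 1.49 for C3-O7.

Does an intermediate lie on the way, and where does the saddle point stand between the two ends? The path runs in one stage, with a synchronicity of 0.81 at the transition state. On average the two forming bonds stand at 38% of their change in bond order at the transition state, and the transition state is early.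

How high is the climb to this point, and where does the step end? Unless something else is named, barriers are counted from the separated molecules and given in free energy (low modes after Grimme, 1 M), in the gas phase, at ωB97M-V/def2-TZVP//B3LYP-D3(BJ)/def2-SVP. The calculation gives a barrier that comes to 33.7 kcal/mol in free energy (low modes after Grimme, 1 M) above the separated molecules at ωB97M-V/def2-TZVP//B3LYP-D3(BJ)/def2-SVP in the gas phase. The step closes with a -11.5 kcal/mol reaction energy in free energy (low modes after Grimme, 1 M) between the separate, relaxed molecules of the two sides at ωB97M-V/def2-TZVP//B3LYP-D3(BJ)/def2-SVP in the gas phase.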